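The reactant `C[C@H]1[C@H](S(C)(=O)=O)[C@@H:5]2[CH:7]=[N:2][C@@:6]1(C)[N:4]=[N:8]2` is a bicyclic skeleton with C5 and C6 as its bridgeheads. Three bridges join these two atoms: N4 and N8, linked to each other by a double bond; C7 and N2, likewise linked by a double bond; and a saturated two-carbon bridge. N4 and N2 stand directly on C6, while N8 and C7 stand directly on C5. C6 bears a methyl group, whereas C5 bears a hydrogen. The neighbours in the saturated bridge differ as well: the carbon attached to C6 bears a methyl group, and the carbon attached to C5 bears a methylsulfonyl group.

The step under discussion is `C[C@H]1[C@H](S(C)(=O)=O)[C@@H:5]2[CH:7]=[N:2][C@@:6]1(C)[N:4]=[N:8]2>>C[C@H]1[C@H](S(C)(=O)=O)[CH:5]=[CH:7][N:2]=[C:6]1C.[N:8]#[N:4]`. The step drawn here, read from left to right, is a retro-Diels-Alder loss of dinitrogen from the bicyclic adduct of an azine and an alkene. As drawn, C6-N4 and N8-C5 break, and N4 and N8 leave as dinitrogen, with N4-N8 rising to a triple bond. In the drawing of the remaining ring, C5-C7 rises to a double bond, C7-N2 drops to a single bond and C6-N2 rises to a double bond. The two carbons of the saturated bridge keep their groups as drawn.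

Throughout, energies are given in electronic energy at B3LYP-D3(BJ)/def2-SVP in the gas phase, unless something else is named, and a barrier is counted from the minimum at the reactant end of the path. Bond orders are Wiberg bond orders in the IAO basis. Three matters stay open in the drawing: the place of the transition state on the path, the height of the barrier, and the progress of the breaking bonds.

Where does the transition state lie? The transition state comes at 25% of the stretch of the path in which the bonds change. The bonds to look at there are C6-N4 and N8-C5. 25% into the stretch of the path in which the bonds change, the electronic energy at B3LYP-D3(BJ)/def2-SVP in the gas phase stands at 6.2 kcal/mol above the minimum at the reactant end of the path; C6-N4 is 1.76 Å long (bond order 0.61), N8-C5 is 1.86 Å long (0.56).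

How far have the two breaking bonds come at the transition state? The two breaking bonds have made 36% of their change in bond order at the transition state, on average: by that measure (under 40% early, over 60% late) it is early; where it lies on the way, in per cent of the stretch, is another measure.

How high is the barrier? The climb comes out as a barrier in electronic energy above the minimum at the reactant end of the path at B3LYP-D3(BJ)/def2-SVP in the gas phase that comes to 6.2 kcal/mol. Beside it stands a barrier in electronic energy above the minimum at the reactant end of the path at ωB97M-V/def2-TZVP//B3LYP-D3(BJ)/def2-SVP in the gas phase that comes to 10.0 kcal/mol. The path runs in one stage.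

Beyond the transition state, the atoms to look at remain C6, N4, N8 and C5, and the distances C6-N4 and N8-C5 are the ones to read once more. 98% into the stretch of the path in which the bonds change, the electronic energy at B3LYP-D3(BJ)/def2-SVP in the gas phase stands at 22.1 kcal/mol below the minimum at the reactant end of the path; C6-N4 is 2.47 Å long (bond order 0.05), N8-C5 is 2.53 Å long (0.05). At 98% of that stretch the path is not yet at its end: the energy there lies 11.6 kcal/mol above the minimum at the product end of the path. The calculation gives a reaction energy of -33.7 kcal/mol in electronic energy between the minima at the two ends of the path at B3LYP-D3(BJ)/def2-SVP in the gas phase.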